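The groups around the reacting atoms can be read straight off `C[CH:4](N)[NH:8][C:5](=O)O>>[H]/[N:8]=[C:4](/C)N.O=[CH:5]O`. Steps of two public data sets, computed anew, with the same pattern of forming, breaking and order-changing bonds between the same elements make up its class. The reactant is one small open-chain molecule, a carbamic acid whose nitrogen stands on a carbon that also bears an amino group. C4 is that carbon: it carries a methyl group, an amino group, the hydrogen H4 and the nitrogen N8. N8 carries one hydrogen of its own and links C4 to C5. C5 is the carbon of the acid group, with a carbonyl oxygen and a hydroxyl group on it. Neither oxygen is a reacting atom in this step, and both stay on C5 from start to end.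

One molecule goes in and two come out. H4 is the hydrogen that changes place: it starts on C4 and ends on C5. So the C4-H4 bond breaks and the C5-H4 bond forms. The N8-C5 bond breaks as well, and that cut divides the molecule into its two products. The C4-N8 bond rises to a double bond. The four atoms C4, N8, C5 and H4 make up the ring of reacting atoms at the saddle point.

The products are an amidine, `[H]/[N:8]=[C:4](/C)N`, and formic acid, `O=[CH:5]O`. New in the amidine is the double bond between C4 and N8, with the methyl and amino groups still on C4 and one hydrogen still on N8. New in formic acid is the former H4 on C5, at the place that N8 held in the reactant.

Both barriers are electronic energies in the gas phase, counted from the minimum at the reactant end of the path, on geometries from B3LYP-D3(BJ)/def2-SVP. From M06-2X/def2-TZVP to ωB97M-V/def2-TZVP this step's barrier goes from 80.7 kcal/mol to 79.3 kcal/mol: by -1.4 kcal/mol. Eight of ten of the 86 steps of its class computed alike show a move between -2.0 kcal/mol and -0.3 kcal/mol, with a median of -1.1 kcal/mol: this step lies inside that span. What to allow for on a next step of this class computed alike: 0.9 kcal/mol around the barrier at M06-2X/def2-TZVP with the class's median added, as in eight of ten or more of these steps. For this step too the sum came within the allowance: 79.6 kcal/mol, 0.3 kcal/mol from its barrier at ωB97M-V/def2-TZVP; taken as it is, the barrier at M06-2X/def2-TZVP misses that at ωB97M-V/def2-TZVP by 1.4 kcal/mol; this step is itself among the 86 steps counted.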